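I start at the reactant end, with nothing yet changed. One partner is `COC(=O)[C:6]#[N+:2][N-:7]C`. In it C6 carries the ester group and is drawn with a triple bond to N2. N2 has the formal positive charge. N7 has the formal negative charge and a methyl group. The other partner is `C[C:8]#[CH:4]`, an alkyne. C8 carries the methyl group, C4 carries a hydrogen.

The product is `COC(=O)[c:6]1[n:2][n:7](C)[cH:4][c:8]1C`. I read the ring off the drawing: C6, N2, N7, C4, C8. Five atoms. So two new bonds are needed to close it. C6-C8 forms. N7-C4 forms. The methyl-bearing carbon ends up next to the ester-bearing carbon, and the carbon with the hydrogen ends up on the nitrogen with the methyl group. In the drawings C6-N2 is no triple bond any more and C8-C4 is no triple bond any more. The reacting atoms form a ring of five atoms at the transition state.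

Now my questions. Where on the path does the transition state lie? How high is it? How far have the two new bonds come there? Do the bonds change in one go or in separate stages? I leave them open and walk the path.

I need conventions before any number. For the energies, the level is B3LYP-D3(BJ)/def2-SVP in the gas phase and the energies are given in electronic energy, unless something else is named; a barrier is counted from the complex of the two partners. For the bonds, the bond orders are of Wiberg's kind, in the IAO basis.

I look at the start of the stretch. What I want to see is the two gaps between the partners, carbon to carbon and nitrogen to carbon, and the energy there. In the calculation, at 3% of the stretch of the path in which the bonds change the electronic energy at B3LYP-D3(BJ)/def2-SVP in the gas phase is 8.7 kcal/mol above the complex of the two partners, with C6-C8 at 2.58 Å (bond order 0.08), N7-C4 at 2.59 Å (0.08).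

Next I look for the top. On the location, the transition state comes at 21% of the stretch of the path in which the bonds change. Its character comes next: judged by how far the bond changes have come, the transition state is early. Now the height. The path's own top corresponds to a barrier in electronic energy above the complex of the two partners at B3LYP-D3(BJ)/def2-SVP in the gas phase that comes to 11.3 kcal/mol. A second treatment on the same geometry yields a barrier in electronic energy above the complex of the two partners at ωB97M-V/def2-TZVP//B3LYP-D3(BJ)/def2-SVP in the gas phase that comes to 13.3 kcal/mol.

Which of the two new bonds has come further at the top? The computed bond orders say that C6-C8 and N7-C4 are about equally far along at the transition state.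

And the shape of the whole change? Here along the path the bonds change in one stage.

I can mark where each new bond passes its midpoint. For the carbon-carbon bond, C6-C8 is half changed at 47% of the stretch of the path in which the bonds change. For the nitrogen-carbon bond, N7-C4 is half changed at 54% of that stretch.

Now the product end. What I look at is the closed ring, its two new bonds, and the energy. Computed, at 97% of the stretch of the path in which the bonds change the electronic energy at B3LYP-D3(BJ)/def2-SVP in the gas phase is 84.2 kcal/mol below the complex of the two partners, with C6-C8 at 1.47 Å (bond order 1.20), N7-C4 at 1.49 Å (1.14).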